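`CC(C)[C:5](=[CH2:8])/[CH:2]=[CH:4]\[CH3:6]`

Read the groups off the drawing: an isopropyl group sits on C5, a terminal methylene carbon, C8, is double-bonded to that same C5, and a methyl carbon, C6, hangs on C4 at the other end of the chain: `CC(C)[C:5](=[CH2:8])/[CH:2]=[CH:4]\[CH3:6]>>CC(C)/[C:5]([CH3:8])=[CH:2]/[CH:4]=[CH2:6]`. As drawn, from left to right, this step is a [1,5]-sigmatropic hydrogen shift. What is the reactant? It is a conjugated diene with five chain carbons in a row, C8, C5, C2, C4 and C6. Its two double bonds, C5-C8 and C2-C4, are joined by the single bond C2-C5. C2 and C4 each carry one hydrogen, and C5 carries none. The double bond C2-C4 is drawn Z: C5 and C6 stand on the same side of it. So the carbon that gives up hydrogen and the carbon that receives it are the two ends of that chain. Which hydrogen travels? H6, one of the three on the methyl carbon C6. Which bonds change? The C6-H6 bond breaks and the C8-H6 bond forms, one of each. Between those ends, C4-C6 rises to a double bond, C2-C5 rises to a double bond, C2-C4 drops to a single bond, and C5-C8 drops to a single bond. What stands on the product side? A new conjugated diene, with double bonds C2-C5 and C4-C6: C6 is now a methylene end, and C8 is a methyl group on C5 beside the isopropyl group. The double bond C2-C5 is drawn with C8 and C4 on the same side and the isopropyl group across from them. Both barriers are electronic energies in the gas phase, counted from the reactant at its lowest located minimum, on geometries from B3LYP-D3(BJ)/def2-SVP. From M06-2X/def2-TZVP to ωB97M-V/def2-TZVP this step's barrier goes from 37.6 kcal/mol to 37.6 kcal/mol: by 0.0 kcal/mol. That move has a median of +0.2 kcal/mol in its class (502 steps computed alike) and runs from -0.4 kcal/mol to +1.0 kcal/mol in eight of ten: this step lies inside that span. Between M06-2X/def2-TZVP and ωB97M-V/def2-TZVP the class's median move is small, +0.2 kcal/mol: on a next step of this class computed alike it is the allowance that counts: 0.8 kcal/mol around the barrier at M06-2X/def2-TZVP with the median added, as in eight of ten or more of these steps. Held against this step: the sum, 37.8 kcal/mol, lies 0.2 kcal/mol from the barrier at ωB97M-V/def2-TZVP, 37.6 kcal/mol: inside the allowance.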